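Which bonds have to be made and broken in `CC(=O)[N-:8][N+:4](C)=[CH2:1].COC[CH:6]=[CH2:3]>>COC[C@H:6]1[N:8](C(C)=O)[N:4](C)[CH2:1][CH2:3]1`, and how far does its barrier depend on the kind of calculation?

Two bonds have to be made, C1-C3 and N8-C6. What gives way is the double bond in each molecule: C1-N4 drops to a single bond, and C3-C6 drops to a single bond. As drawn, from left to right, this step is a 1,3-dipolar cycloaddition of an azomethine imine to an alkene.

Let us go through the atoms as drawn. One molecule is `CC(=O)[N-:8][N+:4](C)=[CH2:1]`. Its chain runs from an acetyl group through N8 to N4 and then to C1. N8 carries the formal negative charge and has two bonds, one to the acetyl carbon and one to N4. N4 carries the formal positive charge and bears a methyl group; a single bond joins it to N8 and a double bond joins it to C1. C1 is a methylene end with two hydrogens.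

The other molecule, `COC[CH:6]=[CH2:3]`, is a terminal alkene. C3 is its methylene end, with two hydrogens. C6 bears one hydrogen and a methoxymethyl group.

The product, `COC[C@@H:6]1[CH2:3][CH2:1][N:4](C)[N:8]1C(C)=O`, has a new five-membered ring of N8, N4, C1, C3 and C6, in which the two nitrogens are neighbours. The formal charges on N8 and N4 are gone: N8 now bears the acetyl group, N4 and C6, and N4 bears the methyl group, N8 and C1. C6 is now a stereocentre, with its hydrogen, the methoxymethyl group, N8 and C3 around it. The transition state of this step has the exo shape.

Electronic energies in the gas phase, barriers from the separated molecules; both levels on geometries from B3LYP-D3(BJ)/def2-SVP. 5.4 kcal/mol at B3LYP-D3(BJ)/def2-SVP, 11.4 kcal/mol at ωB97M-V/def2-TZVP: this step's barrier moves by +6.0 kcal/mol between the two. In its class, 95 steps computed alike, the same change comes to +5.7 kcal/mol in the median and to between +5.0 kcal/mol and +7.1 kcal/mol in eight of ten: this step lies inside that span. In eight of ten or more of these steps the class's median, added to the barrier at B3LYP-D3(BJ)/def2-SVP, gave the barrier at ωB97M-V/def2-TZVP to within 1.4 kcal/mol: on a next step of the class computed alike allow for that much. For this step too the sum came within the allowance: 11.1 kcal/mol, 0.3 kcal/mol from its barrier at ωB97M-V/def2-TZVP.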